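`C[SiH:2](C)[CH2:9][C:5](c1ccc(C(F)F)cc1)=[O:3]`

Silicon Si2 carries two methyl groups and one hydrogen, and it sits on the methylene carbon C9. C9 is bonded to the carbonyl carbon C5, which also bears O3 and a benzene ring with a difluoromethyl group in the para position. The step as drawn is `C[SiH:2](C)[CH2:9][C:5](c1ccc(C(F)F)cc1)=[O:3]>>C[SiH:2](C)[O:3][C:5](c1ccc(C(F)F)cc1)=[CH2:9]`. Si2-O3 forms and Si2-C9 breaks, while C5-O3 drops to a single bond and C9-C5 rises to a double bond. The step drawn here, read from left to right, is a 1,3-shift of a silyl group from carbon to oxygen.

The forecaster pictured a four-membered cyclic arrangement around silicon, and it reasoned that silicon could accept five bonds there. It expected a four-centred migration to carry a real cost even with silicon. The forecaster argued that a silicon-oxygen bond would be stronger than a silicon-carbon bond, and it expected the new carbon-carbon pi bond to be conjugated with the aryl ring. It reasoned that the carbonyl lost on the way was conjugated with that ring too, so this loss should offset part of the gain.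

The height of the saddle point between these two structures needs a convention: energies are given in electronic energy at ωB97M-V/def2-TZVP//B3LYP-D3(BJ)/def2-SVP in the gas phase, unless something else is named, and a barrier is counted from the reactant at its lowest located minimum. The saddle point presents a barrier of 28.5 kcal/mol in electronic energy above the reactant at its lowest located minimum at ωB97M-V/def2-TZVP//B3LYP-D3(BJ)/def2-SVP in the gas phase. The blind forecast of 32.0 kcal/mol for the barrier in electronic energy above the reactant at its lowest located minimum at ωB97M-V/def2-TZVP//B3LYP-D3(BJ)/def2-SVP in the gas phase was 3.5 kcal/mol too high.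

The other kinds of energy now follow one at a time. Zero-point motion enters with a barrier of 27.3 kcal/mol in electronic energy with zero-point energy above the reactant at its lowest located minimum at ωB97M-V/def2-TZVP//B3LYP-D3(BJ)/def2-SVP in the gas phase. Next in the series comes a barrier of 27.1 kcal/mol in enthalpy above the reactant at its lowest located minimum at ωB97M-V/def2-TZVP//B3LYP-D3(BJ)/def2-SVP in the gas phase. The free energy at its first standard state has a barrier of 28.1 kcal/mol in free energy (harmonic, 1 atm) above the reactant at its lowest located minimum at ωB97M-V/def2-TZVP//B3LYP-D3(BJ)/def2-SVP in the gas phase. A separate treatment of the low modes gives a barrier of 27.7 kcal/mol in free energy (low modes after Grimme, 1 atm) above the reactant at its lowest located minimum at ωB97M-V/def2-TZVP//B3LYP-D3(BJ)/def2-SVP in the gas phase.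

A standard state for a dissolved species is the fixed reference concentration at which its free energy is quoted. On that molar footing the harmonic treatment shows a barrier of 28.1 kcal/mol in free energy (harmonic, 1 M) above the reactant at its lowest located minimum at ωB97M-V/def2-TZVP//B3LYP-D3(BJ)/def2-SVP in the gas phase. The low-mode treatment shows a barrier of 27.7 kcal/mol in free energy (low modes after Grimme, 1 M) above the reactant at its lowest located minimum at ωB97M-V/def2-TZVP//B3LYP-D3(BJ)/def2-SVP in the gas phase.

One molecule stands on each side of the step, which leaves the question of where the count begins. The end of the path offers a starting point of its own, and there the calculation shows a barrier of 28.5 kcal/mol in electronic energy above the minimum at the reactant end of the path at ωB97M-V/def2-TZVP//B3LYP-D3(BJ)/def2-SVP in the gas phase.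

The step leads to the silyl-bound oxygen of the product. The path closes with a reaction energy of -8.2 kcal/mol in electronic energy between the minima at the two ends of the path at ωB97M-V/def2-TZVP//B3LYP-D3(BJ)/def2-SVP in the gas phase. The same path also has a reaction energy of -5.7 kcal/mol in electronic energy between the minima at the two ends of the path at B3LYP-D3(BJ)/def2-SVP in the gas phase. The relaxed molecules have a reaction energy of -8.6 kcal/mol in electronic energy between the separate, relaxed molecules of the two sides at ωB97M-V/def2-TZVP//B3LYP-D3(BJ)/def2-SVP in the gas phase. The blind forecast of -18.0 kcal/mol for the reaction energy in electronic energy between the separate, relaxed molecules of the two sides at ωB97M-V/def2-TZVP//B3LYP-D3(BJ)/def2-SVP in the gas phase was 9.4 kcal/mol too low.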